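Take a look at the step on the board: `[cH:1]1[c:7](OC)c(cc(C(=O)/C=C/c2c(OC)cccc2)[cH:3]1)/N=C/c1c(c(ccc1)OC)O.F[C:5](F)F>>[C:5](F)([C@H:1]1[C:7](=C(C=C([CH:3]1)C(=O)/C=C/c1ccccc1OC)/N=C/c1c(O)c(OC)ccc1)OC)(F)F`.

The forecaster's first thought on seeing these structures was that an electrophilic trifluoromethyl radical would attack a carbon of the ring. What happens here is an addition of a small carbon radical to a carbon of a six-membered aromatic ring.

What can you read off the drawing? C5 is the radical carbon with its three fluorines. C1 is a ring carbon bearing hydrogen, bonded to C3 and C7, and C7 bears a methoxy group. In the product, C1 carries the trifluoromethyl group through the new bond C1-C5, and C3-C1 and C1-C7 are drawn as single bonds.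

How high should the climb be? The forecaster expected the new sigma bond to more than pay for the aromatic character that the ring gives up, so the transition state should be early. It reasoned that the methoxy group would donate electron density to C1, which should make this a favourable site. The forecaster thought that the pyramidal, reactive radical would add with ease, and that the entropy lost when two separate species combine would supply the bulk of the free energy barrier. The forecaster assumed that the low-mode treatment would limit that penalty.

And the forming bond? The forecaster expected C1-C5 to remain well beyond a normal bond at an early transition state.

Now turn to the calculation. For everything below, energies are gas-phase free energy (Grimme's treatment of low modes, 298 K, 1 atm), counted from the separated molecules. A neural network potential named OrbMol v2 yielded the energies and coordinates.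

So how high is the climb? The calculation arrives at a 16.4 kcal/mol barrier. The blind forecast of 11.0 kcal/mol for the barrier proved 5.4 kcal/mol too low. The barrier comes from one initial conformer.

For the step as a whole, you have a reaction energy that comes to -5.6 kcal/mol between the separate, relaxed molecules of the two sides.

What happens to the ring around the attacked carbon? Take the two ring bonds at C1: the geometry has C3-C1 measuring 1.39 Å at the reactant end and C1-C7 measuring 1.39 Å at the reactant end. Next come C3-C1 measuring 1.42 Å in the transition structure and C1-C7 measuring 1.42 Å in the transition structure. Then you see C3-C1 measuring 1.50 Å at the product end of the path and C1-C7 measuring 1.50 Å at the product end of the path.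

What about the new bond? The adduct comes out with C1-C5 measuring 1.54 Å in the path's last minimum. The computed saddle point has C1-C5 of length 2.15 Å at the saddle. The guess of 2.30 Å for C1-C5 ended up 0.15 Å too long. The potential was trained to match ωB97M-V with def2-TZVPD. A fit to DFT on similar steps raised the energy of the separated reactants by four tenths of a kcal/mol.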